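`O=[C:7]1[CH2:6][CH:4]=[C:1](c2ccc(F)cc2)[CH2:5][O:3]1`

Notes to self, starting from the bond changes. Two bonds break: C6-C7 breaks and C5-O3 breaks. No bond forms. The starting material is `O=[C:7]1[CH2:6][CH:4]=[C:1](c2ccc(F)cc2)[CH2:5][O:3]1`, a six-membered lactone ring made of C7, C6, C4, C1, C5 and O3, with the fluorophenyl group on C1 and the ring double bond between C4 and C1. Cutting the ring on both sides of the C7 and O3 unit releases `O=[C:7]=[O:3]` and leaves `Fc1ccc([C:1]([CH:4]=[CH2:6])=[CH2:5])cc1`. Reading the drawings, C6-C4 rises to a double bond, C1-C5 rises to a double bond, O3-C7 rises to a double bond, and C4-C1 drops to a single bond. C1 keeps its aryl group throughout and ends up as an inner carbon of the diene.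

Questions to keep open. How high is the saddle point for this ring opening? What do the two separated products cost against the lactone? How many kcal/mol lie between one level and another for this same step?

Convention for everything below: what follows is electronic energy at B3LYP-D3(BJ)/def2-SVP in the gas phase wherever nothing else is named, with each barrier counted from the reactant at its lowest located minimum. All geometries come from that level; every other level is a single point on them.

For the geometry's own level the calculation finds a 41.0 kcal/mol barrier in electronic energy above the reactant at its lowest located minimum at B3LYP-D3(BJ)/def2-SVP in the gas phase. The step itself comes with a reaction energy of 3.2 kcal/mol in electronic energy between the separate, relaxed molecules of the two sides at B3LYP-D3(BJ)/def2-SVP in the gas phase.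

Now the other levels, grouped by name. Staying with the same family, I get a 40.4 kcal/mol barrier in electronic energy above the reactant at its lowest located minimum at B3LYP/6-31G(d)//B3LYP-D3(BJ)/def2-SVP in the gas phase. As for the difference, going from B3LYP-D3(BJ)/def2-SVP to B3LYP/6-31G(d)//B3LYP-D3(BJ)/def2-SVP, in electronic energy in the gas phase, moves the barrier, counted from the reactant at its lowest located minimum, by 0.6 kcal/mol, which counts as about the same. Its balance is a reaction energy of 0.3 kcal/mol in electronic energy between the separate, relaxed molecules of the two sides at B3LYP/6-31G(d)//B3LYP-D3(BJ)/def2-SVP in the gas phase.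

Next in my list stands a 43.6 kcal/mol barrier in electronic energy above the reactant at its lowest located minimum at PBE0-D3(BJ)/def2-TZVP//B3LYP-D3(BJ)/def2-SVP in the gas phase. Here going from B3LYP-D3(BJ)/def2-SVP to PBE0-D3(BJ)/def2-TZVP//B3LYP-D3(BJ)/def2-SVP, in electronic energy in the gas phase, raises the barrier, counted from the reactant at its lowest located minimum, by 2.6 kcal/mol.

Then comes a 48.5 kcal/mol barrier in electronic energy above the reactant at its lowest located minimum at ωB97X-D/def2-SVP//B3LYP-D3(BJ)/def2-SVP in the gas phase. For this one, going from B3LYP-D3(BJ)/def2-SVP to ωB97X-D/def2-SVP//B3LYP-D3(BJ)/def2-SVP, in electronic energy in the gas phase, raises the barrier, counted from the reactant at its lowest located minimum, by 7.5 kcal/mol.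

The remaining two share a name and differ in basis set. One single point yields a 49.4 kcal/mol barrier in electronic energy above the reactant at its lowest located minimum at M06-2X/6-31G(d)//B3LYP-D3(BJ)/def2-SVP in the gas phase. On the shift, going from B3LYP-D3(BJ)/def2-SVP to M06-2X/6-31G(d)//B3LYP-D3(BJ)/def2-SVP, in electronic energy in the gas phase, raises the barrier, counted from the reactant at its lowest located minimum, by 8.3 kcal/mol. The other single point has a 47.7 kcal/mol barrier in electronic energy above the reactant at its lowest located minimum at M06-2X/def2-TZVP//B3LYP-D3(BJ)/def2-SVP in the gas phase. For that level, going from B3LYP-D3(BJ)/def2-SVP to M06-2X/def2-TZVP//B3LYP-D3(BJ)/def2-SVP, in electronic energy in the gas phase, raises the barrier, counted from the reactant at its lowest located minimum, by 6.7 kcal/mol.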